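Start with what sits on the reacting atoms. The three-atom partner is `c1ccc([N-:2][N+:5]#[CH:3])cc1`: N2 carries a phenyl group, C3 carries a lone hydrogen, and N5 stands between them with no group of its own. The other partner is `C/[CH:6]=[CH:1]/CO`, a trans alkene with a methyl group on C6 and a hydroxymethyl group on C1. Each alkene carbon also keeps one hydrogen.

The two ends of the three-atom partner have to bond to the two alkene carbons, and there are two ways to line them up. In path 2, drawn as `c1ccc([N-:2][N+:5]#[CH:3])cc1.C/[CH:6]=[CH:1]/CO>>C[C@@H:6]1[N:2](c2ccccc2)[N:5]=[CH:3][C@H:1]1CO`, C3-C1 and N2-C6 are the new bonds. Its product is `C[C@H:6]1[C@H:1](CO)[CH:3]=[N:5][N:2]1c1ccccc1`, with the methyl-bearing carbon on the phenyl-bearing nitrogen and the hydroxymethyl-bearing carbon on C3. In path 1, drawn as `c1ccc([N-:2][N+:5]#[CH:3])cc1.C/[CH:6]=[CH:1]/CO>>C[C@H:6]1[CH:3]=[N:5][N:2](c2ccccc2)[C@@H:1]1CO`, C3-C6 and N2-C1 are the new bonds. Its product is `C[C@H:6]1[CH:3]=[N:5][N:2](c2ccccc2)[C@@H:1]1CO`, with the two alkene carbons swapped. Either way, C1-C6 drops to a single bond and a five-membered ring appears, made of C1, C6, C3, N5 and N2. The phenyl group and the hydroxyl end ride along untouched.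

Which line-up should one back from the drawing alone? The forecaster reasoned that the two alkene carbons would be close to equal electronically. The forecaster thought that the phenyl group would make N2 the tight end of the partner. C3 should be the open end. Path 1 would press the hydroxymethyl-bearing C1 against N2, and that should be the worse arrangement. Path 2 would send C1 to C3 and the methyl-bearing C6 to N2, and that should cost less. The two groups should differ modestly in size. The forecaster expected that path 2 would have the lower barrier, and it expected that the margin would be small.

Here the level is ωB97M-V/def2-TZVP//B3LYP-D3(BJ)/def2-SVP in the gas phase, energies are told in electronic energy and a barrier is measured from the separated molecules, save where something else is named. As to the two barriers themselves, the blind forecast that path 2 would have the lower barrier does not hold: the barrier in electronic energy above the separated molecules at ωB97M-V/def2-TZVP//B3LYP-D3(BJ)/def2-SVP in the gas phase on path 2, 6.5 kcal/mol, is higher than that on path 1, 3.9 kcal/mol. The blind forecast of 1.5 kcal/mol for the gap by which path 2 would lie below the other, both barriers taken in electronic energy above the separated molecules at ωB97M-V/def2-TZVP//B3LYP-D3(BJ)/def2-SVP in the gas phase, came out 4.1 kcal/mol too large.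

What do the two transition states look like? The reacting atoms form a ring of five atoms on both paths. Each path has its own pair of distances, one for the carbon-carbon bond and one for the carbon-nitrogen bond. The calculation has 2.29 Å for C3-C1 and 2.51 Å for N2-C6 at the transition state of path 2. The optimised structure on the other path has 2.28 Å for C3-C6 and 2.55 Å for N2-C1 at the transition state of path 1.

For how far each new bond has come, bond orders are Wiberg bond orders in the IAO basis, at B3LYP-D3(BJ)/def2-SVP. Read that way, C3-C1 stands at 26% of its change in bond order at the transition state of path 2, and N2-C6 stands at 18% of its change in bond order. The same yardstick gives this for the other pair: C3-C6 stands at 26% of its change in bond order at the transition state of path 1, and N2-C1 stands at 17% of its change in bond order. The transition state is early in both paths.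

Now the verdict on the two paths. Path 1 is favoured over path 2, of the paths computed. In numbers, the barrier in electronic energy above the separated molecules at ωB97M-V/def2-TZVP//B3LYP-D3(BJ)/def2-SVP in the gas phase of path 2 lies 2.6 kcal/mol above that of path 1.

What about the products? Each has the same ring, with a carbon-nitrogen double bond between C3 and N5 and the phenyl group on N2. In energy, the reaction energy in electronic energy between the separate, relaxed molecules of the two sides at ωB97M-V/def2-TZVP//B3LYP-D3(BJ)/def2-SVP in the gas phase on path 1, -70.8 kcal/mol, and that on path 2, -70.1 kcal/mol, are about the same.

Last comes the pair of barriers from the method that supplied the geometries: the barrier in electronic energy above the separated molecules at B3LYP-D3(BJ)/def2-SVP in the gas phase on path 2, 2.2 kcal/mol, is higher than that on path 1, -2.1 kcal/mol.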